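`CC[B:9](CC)[CH2:4]/[CH:6]=[CH:2]/Br>>CC[B:9](CC)[C@@H:2](Br)[CH:6]=[CH2:4]`

`CC[B:9](CC)[CH2:4]/[CH:6]=[CH:2]/Cl>>CC[B:9](CC)[C@H:2](Cl)[CH:6]=[CH2:4]`

The pair shown is made of two reactions of a single class: from left to right as drawn, a 1,3-borotropic shift of an allylboron compound each time.

The single change between the two structures: the bromo member carries bromine where the chloro member carries chlorine. On the left-hand side of each reaction stands an allylboron compound: boron B9 bears two ethyl groups and the methylene carbon C4, C4 is bonded to C6, and C6 is double-bonded to C2, the end carbon that holds the halogen. On the right-hand side, B9 is bonded to C2, and C6 and C4 make up a terminal vinyl group on that same carbon. The new bond is B9-C2, and B9-C4 breaks. C4-C6 rises to a double bond, and C6-C2 drops to a single bond. The changed group stands directly on C2 on both sides, on an atom whose bonds change: on the left-hand side C2 is an alkene carbon, and on the right-hand side it also bears boron.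

The reaction energies compared are electronic ones, from the single level B3LYP-D3(BJ)/def2-SVP; the structures of reactants and products were optimised once, in the gas phase, and both media use them; a difference of 1.0 kcal/mol or less is too close to call; above that, the lower reaction energy is the more negative or less positive one; for both members the reaction energy is taken between the reactant and the product, each at its lowest located minimum, right-hand side less left-hand side. In the gas phase the reaction energy of the bromo member is -4.1 kcal/mol and that of the chloro member -1.8 kcal/mol, so that the bromo member lies 2.3 kcal/mol lower. The bromo member's reaction energy in a conductor-like polarizable continuum model of toluene amounts to -3.8 kcal/mol, the chloro member's to -1.6 kcal/mol; the difference comes to 2.2 kcal/mol, and the lower value belongs to the bromo member. On paper, the chloro member's reaction forwards and the bromo member's backwards add up to an exchange, whose energy is the chloro member's reaction energy less the bromo member's. The step from the gas phase to the conductor-like model of toluene changes the reaction energy of the bromo member by +0.3 kcal/mol and that of the chloro member by +0.2 kcal/mol; the difference reads +2.3 kcal/mol in the gas phase and +2.2 kcal/mol in the conductor-like model of toluene and so changes by 0.1 kcal/mol. For 88 pairs from 89 reactions of the class, one reaction energy shifts by 0.2 kcal/mol and a pair's difference by 0.2 kcal/mol (median sizes); in eight pairs out of ten the difference changes by 0.4 kcal/mol at most; a lower member is named in the gas phase in 69 pairs; in the conductor-like model of toluene that member stays lower in 69, gives way in none, and the call is too close in none; that count includes this pair. For one more pair from the class, take the difference in the conductor-like model of toluene to be its value in the gas phase: within 0.4 kcal/mol of that value eight times out of ten; in 69 of the 69 ranked pairs the lower member stays the same; for a single reaction energy the median shift, 0.2 kcal/mol, is not above the 0.2 kcal/mol by which a difference changes; agreement between the two settings is counted; the accuracy of the continuum model is a separate matter. For this pair the rule is off by 0.1 kcal/mol, a miss within the 0.4 kcal/mol that covers eight pairs in ten; the bromo member stays the lower member, in the gas phase and in the conductor-like model of toluene.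

How often such an estimate holds was counted on some computed cases of the class; for further cases it may hold less often.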